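`COC(=O)[C:5]1=[CH:4][CH:2]=[CH:1]C1.COC(=O)C[CH:3]=[O:8]`

On C5 of the five-membered ring in `COC(=O)[C:5]1=[CH:4][CH:2]=[CH:1]C1` sits an ester group, while C4, C2 and C1 each carry one hydrogen. The ring double bonds are C5-C4 and C2-C1, and a methylene carbon closes the ring between C1 and C5. In `COC(=O)C[CH:3]=[O:8]`, C3 is the aldehyde carbon and O8 its oxygen; a methylene carbon on C3 leads to a second ester group. The reaction as drawn is `COC(=O)[C:5]1=[CH:4][CH:2]=[CH:1]C1.COC(=O)C[CH:3]=[O:8]>>COC(=O)C[C@H:3]1[C@@:5]2(C(=O)OC)C[C@H:1]([CH:2]=[CH:4]2)[O:8]1`. As drawn, from left to right, this step is a hetero-Diels-Alder reaction of a diene with a heterodienophile. Two bonds form, C5-C3 and C1-O8. In the same step, C3-O8 drops to a single bond, as do C5-C4 and C2-C1, and C4-C2 rises to a double bond. In the drawn product, C1 and C5 are bridgeheads, linked by the methylene carbon, by C2 and C4, and by O8 and C3. The saddle point is exo and s-cis: the oxygen of the non-reacting carbonyl group on C5 stands on the same side of its bond to C5 as the double bond C5-C4. There the reacting atoms form a ring of six atoms.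

How high does this saddle point stand above the two separated molecules, what is the energy of reaction, and how far do these numbers differ from level to level? The saddle point and the minima on both sides were optimised at B3LYP-D3(BJ)/def2-SVP, and every other level named from here on is a single point on those geometries. Here the level is B3LYP-D3(BJ)/def2-SVP in the gas phase, energies are told in electronic energy and a barrier is measured from the separated molecules, save where something else is named. For this step the calculation gives a 13.8 kcal/mol barrier in electronic energy above the separated molecules at B3LYP-D3(BJ)/def2-SVP in the gas phase. The two sides of the step are separated by a reaction energy of -9.5 kcal/mol in electronic energy between the separate, relaxed molecules of the two sides at B3LYP-D3(BJ)/def2-SVP in the gas phase.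

The basis set comes next, with the functional kept. This single point yields a 13.5 kcal/mol barrier in electronic energy above the separated molecules at B3LYP-D3(BJ)/6-31G(d)//B3LYP-D3(BJ)/def2-SVP in the gas phase. For the two sides it yields a reaction energy of -9.7 kcal/mol in electronic energy between the separate, relaxed molecules of the two sides at B3LYP-D3(BJ)/6-31G(d)//B3LYP-D3(BJ)/def2-SVP in the gas phase. In electronic energy in the gas phase, the change from B3LYP-D3(BJ)/def2-SVP to B3LYP-D3(BJ)/6-31G(d)//B3LYP-D3(BJ)/def2-SVP moves the barrier, counted from the separated molecules, by 0.3 kcal/mol: the two values count as about the same.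

A second functional, with another basis set, is the next single point, and it brings a 19.4 kcal/mol barrier in electronic energy above the separated molecules at M06-2X/def2-TZVP//B3LYP-D3(BJ)/def2-SVP in the gas phase. The same single point assigns the step a reaction energy of -11.0 kcal/mol in electronic energy between the separate, relaxed molecules of the two sides at M06-2X/def2-TZVP//B3LYP-D3(BJ)/def2-SVP in the gas phase. In electronic energy in the gas phase, the change from B3LYP-D3(BJ)/def2-SVP to M06-2X/def2-TZVP//B3LYP-D3(BJ)/def2-SVP raises the barrier, counted from the separated molecules, by 5.6 kcal/mol.

A third functional brings an 18.5 kcal/mol barrier in electronic energy above the separated molecules at ωB97M-V/def2-TZVP//B3LYP-D3(BJ)/def2-SVP in the gas phase. Its single point assigns the step a reaction energy of -12.6 kcal/mol in electronic energy between the separate, relaxed molecules of the two sides at ωB97M-V/def2-TZVP//B3LYP-D3(BJ)/def2-SVP in the gas phase. In electronic energy in the gas phase, the change from B3LYP-D3(BJ)/def2-SVP to ωB97M-V/def2-TZVP//B3LYP-D3(BJ)/def2-SVP raises the barrier, counted from the separated molecules, by 4.7 kcal/mol.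

One further functional appears with two basis sets. The first of the pair brings a 20.3 kcal/mol barrier in electronic energy above the separated molecules at ωB97X-D/6-311+G(d,p)//B3LYP-D3(BJ)/def2-SVP in the gas phase. Its single point assigns the step a reaction energy of -9.0 kcal/mol in electronic energy between the separate, relaxed molecules of the two sides at ωB97X-D/6-311+G(d,p)//B3LYP-D3(BJ)/def2-SVP in the gas phase. In electronic energy in the gas phase, the change from B3LYP-D3(BJ)/def2-SVP to ωB97X-D/6-311+G(d,p)//B3LYP-D3(BJ)/def2-SVP raises the barrier, counted from the separated molecules, by 6.5 kcal/mol. The second of the pair brings a 22.5 kcal/mol barrier in electronic energy above the separated molecules at ωB97X-D/def2-TZVP//B3LYP-D3(BJ)/def2-SVP in the gas phase. For the two sides it brings a reaction energy of -7.6 kcal/mol in electronic energy between the separate, relaxed molecules of the two sides at ωB97X-D/def2-TZVP//B3LYP-D3(BJ)/def2-SVP in the gas phase. In electronic energy in the gas phase, the change from B3LYP-D3(BJ)/def2-SVP to ωB97X-D/def2-TZVP//B3LYP-D3(BJ)/def2-SVP raises the barrier, counted from the separated molecules, by 8.7 kcal/mol.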